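Let us start with what stands on the reacting atoms of the diene `C/[CH:4]=[CH:3]/[CH:6]=[CH:7]/c1ccccc1`: C4 carries a methyl group, C7 carries a phenyl group, and the inner carbons C3 and C6 carry hydrogen. Across from it we draw the aldehyde `FC(F)[CH:5]=[O:9]`, where C5 carries a difluoromethyl group and a double bond to O9. Either end of the diene can meet either end of that double bond, and there is our fork. On paths 1 and 2 we form C4-C5 and C7-O9. On paths 3 and 4 we form C7-C5 and C4-O9. Path 1 ends in `C[C@H:4]1[CH:3]=[CH:6][C@@H:7](c2ccccc2)[O:9][C@H:5]1C(F)F`, where O9 links C7 and C5, and path 3 ends in `C[C@@H:4]1[CH:3]=[CH:6][C@H:7](c2ccccc2)[C@H:5](C(F)F)[O:9]1`, where O9 links C4 and C5. Paths 1 and 3 are endo and paths 2 and 4 are exo, with the difluoromethyl group as the reference. At each transition state the reacting atoms form a ring of six atoms. On each of the four paths C3-C6 rises to a double bond, while C5-O9 drops to a single bond, C3-C4 drops to a single bond and C6-C7 drops to a single bond.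

Now, what should these groups do to the four paths? The forecaster reasoned that the phenyl group should be the stronger conjugating donor and that C4 should therefore carry the larger frontier coefficient. C4 should then bond to the electrophilic carbon C5, and O9 should close onto C7, where the phenyl ring would stabilise developing cationic character. The forecaster expected that paths 3 and 4 would lie well above paths 1 and 2, with C5 electronically mismatched against C7. Within the first pair the endo approach should help, so path 1 was expected below path 2. In the second pair the exo path 4 should be slightly easier than the endo path 3.

Unless the sentence names something else, read every energy as electronic energy at ωB97M-V/def2-TZVP on geometries from B3LYP-D3(BJ)/def2-SVP in the gas phase and every barrier as measured from the separated molecules. On the ordering of the four paths, the blind forecast that the barriers would rise in the order path 1, path 2, path 4 and path 3 does not hold: in rising order of the barrier in electronic energy above the separated molecules at ωB97M-V/def2-TZVP//B3LYP-D3(BJ)/def2-SVP in the gas phase: path 3, 17.6 kcal/mol, and path 1, 17.8 kcal/mol, and path 4, 18.1 kcal/mol, about the same; path 2, 19.6 kcal/mol.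

Now we walk to each saddle point in turn. The charges are IAO charges and the bond orders are of Wiberg's kind, in the IAO basis, at B3LYP-D3(BJ)/def2-SVP. Path 1 shows lengths of 1.96 Å for C4-C5 and 2.16 Å for C7-O9 at the transition state of path 1, and the transition state of path 1 is early. Looking at its two new bonds, C4-C5 is further along than C7-O9 at the transition state of path 1. Path 2 shows lengths of 2.03 Å for C4-C5 and 2.10 Å for C7-O9 at the transition state of path 2. Here at the transition state of path 2, C7-O9 is less advanced than C4-C5, and the transition state of path 2 is central. Moving to the other pairing of atoms, path 3 shows lengths of 2.06 Å for C7-C5 and 2.01 Å for C4-O9 at the transition state of path 3, and the transition state of path 3 is central. Path 4 shows lengths of 2.12 Å for C7-C5 and 2.00 Å for C4-O9 at the transition state of path 4, and the transition state of path 4 is central.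

We can also read the oxygen at these saddle points. Path 1 has O9 with a charge of -0.48 e at the transition state of path 1, and path 2 has O9 with a charge of -0.46 e at the transition state of path 2. Path 3 has O9 with a charge of -0.46 e at the transition state of path 3, and path 4 has O9 with a charge of -0.44 e at the transition state of path 4.

Now the reaction energies of the four ring products. In rising order of the reaction energy in electronic energy between the separate, relaxed molecules of the two sides at ωB97M-V/def2-TZVP//B3LYP-D3(BJ)/def2-SVP in the gas phase: path 3, -32.9 kcal/mol; path 2, -30.2 kcal/mol, and path 4, -30.2 kcal/mol, and path 1, -30.1 kcal/mol, about the same.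

Back on the board go the barriers, pair by pair. Across the series we have a range of 2.0 kcal/mol between the lowest and the highest value of the barrier in electronic energy above the separated molecules at ωB97M-V/def2-TZVP//B3LYP-D3(BJ)/def2-SVP in the gas phase in the series. Setting path 2 beside path 3, the barrier in electronic energy above the separated molecules at ωB97M-V/def2-TZVP//B3LYP-D3(BJ)/def2-SVP in the gas phase of path 2 lies 2.0 kcal/mol above that of path 3. Setting path 4 beside path 3, the barrier in electronic energy above the separated molecules at ωB97M-V/def2-TZVP//B3LYP-D3(BJ)/def2-SVP in the gas phase of path 4 and that of path 3 lie 0.5 kcal/mol apart, which counts as about the same. That leaves path 1 and path 3 side by side on the board. The barrier in electronic energy above the separated molecules at ωB97M-V/def2-TZVP//B3LYP-D3(BJ)/def2-SVP in the gas phase of path 1 and that of path 3 lie 0.2 kcal/mol apart, which counts as about the same. Path 3 and path 1 lie too close to name a winner.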